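One drawing is all the forecaster had: `CC(C)C[C:9](=[O:7])[CH:3]=[C:5]=[O:8].C[C:1]#[CH:4]>>CC(C)C[c:9]1[o:7][c:1](C)[cH:4][c:5](=[O:8])[cH:3]1`. The forecaster reasoned that C5 would be strongly electrophilic because of its place between O8 and the conjugated acyl group.

As drawn, from left to right, this step is a [4+2] cycloaddition of an alpha-oxoketene with an alkyne to a 4H-pyran-4-one. Partner A is `CC(C)C[C:9](=[O:7])[CH:3]=[C:5]=[O:8]`, which bears C3, C5, O7, O8 and C9, and partner B is `[CH:4]#[C:1]C`, which bears C1 and C4.

What has to be known next? Two bonds form, O7-C1 and C5-C4, so the question is which end of each partner is ready for the other. The forecaster argued that C4 would be the more nucleophilic end of partner B because the methyl group on C1 would push electron density toward it. It reasoned that positive charge would then gather on C1. The carbonyl oxygen O7 should close onto C1 later, once C5-C4 had taken the lead. The forecaster pictured C5-C4 as fairly advanced at the saddle point. One would expect a long O7-C1 at the saddle point with the oxygen only beginning its approach.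

And the height of the climb? The forecaster reasoned that partner B would have to bend out of its stiff linear shape. It expected partner A to give up part of its cumulated stabilization, and it expected both costs to weigh on the barrier. Overall progress should be intermediate, and the forecaster judged the transition state central.

Each of these claims needs its own test, and the geometry is the plainest place to begin. How long is the carbon-carbon contact at the saddle point? The optimised structure has C5-C4 at 2.02 Å at the transition state, and the forecast of 2.05 Å for C5-C4 was 0.03 Å too long, which counts as a hit. The oxygen end is the next thing to check. Here the same structure has O7-C1 at 2.31 Å. The forecast of 2.60 Å for O7-C1 was 0.29 Å too long.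

Distances mean little without a reference, so the finished ring has to be consulted. The product end of the path has C5-C4 at 1.47 Å at the product end of the path and O7-C1 at 1.36 Å.

A length still leaves open how much bond is present. The bond orders are of Wiberg's kind, in the IAO basis and the charges are IAO charges, at B3LYP-D3(BJ)/def2-SVP. For the new contacts the calculation gives a bond order of 0.37 for C5-C4 at the transition state and a bond order of 0.13 for O7-C1. What of the bonds already in place? The saddle point carries a bond order of 2.46 for C1-C4, a bond order of 1.43 for C3-C5 and a bond order of 1.22 for C9-C3. The two carbon-oxygen links of partner A stand at a bond order of 1.62 for O7-C9 and a bond order of 1.92 for C5-O8.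

How far along is the whole event, then? C5-C4 has made 34% of its change in bond order, and O7-C1 has made 12% of its change in bond order. The two forming bonds have made 23% of their change in bond order on average. The blind forecast that the transition state would be central does not hold: this is an early transition state.

Is there any stop along the way that a careful reader has to allow for? The path has a single stage.

Which pair of frontier orbitals deserves attention? Partner B offers the HOMO of partner B at -7.3 eV at B3LYP-D3(BJ)/def2-SVP, and partner A offers the LUMO of partner A at -1.7 eV at B3LYP-D3(BJ)/def2-SVP. The gap from the HOMO of partner A to the LUMO of partner B at B3LYP-D3(BJ)/def2-SVP, 8.3 eV, is larger than the gap from the HOMO of partner B to the LUMO of partner A at B3LYP-D3(BJ)/def2-SVP, 5.6 eV.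

Now come the energies, and their terms have to be fixed beforehand. What follows is free energy (harmonic, 1 M) at ωB97X-D/def2-SVP on geometries from B3LYP-D3(BJ)/def2-SVP in the gas phase wherever nothing else is named, with each barrier counted from the complex of the two partners.

What separates the two ends of the path? The computed answer is a -50.8 kcal/mol reaction energy in free energy (harmonic, 1 M) between the minima at the two ends of the path at ωB97X-D/def2-SVP//B3LYP-D3(BJ)/def2-SVP in the gas phase.

What does each partner pay on the way to the saddle point? The electronic distortion energy of partner A at B3LYP-D3(BJ)/def2-SVP in the gas phase, 18.5 kcal/mol, is larger than that of partner B, 9.2 kcal/mol.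

One question remains, the height in free energy, and a sceptic will want to see it at more than one level. With the saddle point and the minima on both sides kept as optimised at B3LYP-D3(BJ)/def2-SVP, the barrier in free energy (harmonic, 1 M) above the complex of the two partners in the gas phase comes to 21.7 kcal/mol at B3LYP-D3(BJ)/def2-SVP, 21.4 kcal/mol at B3LYP/6-31G(d), 23.3 kcal/mol at B3LYP-D3(BJ)/def2-TZVP, 28.2 kcal/mol at ωB97X-D/def2-TZVP and 26.6 kcal/mol at ωB97X-D/def2-SVP. The blind forecast of 28.0 kcal/mol for the barrier in free energy (harmonic, 1 M) above the complex of the two partners at ωB97X-D/def2-SVP//B3LYP-D3(BJ)/def2-SVP in the gas phase was 1.4 kcal/mol too high, which counts as a hit.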